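`C[S:2]Cc1ccc(C#N)cc1.C[C:9](=[O:4])[O:8][OH:1]`

I have to make S2-O1 and H1-O4 and break O1-H1 and O1-O8 in this step: `C[S:2]Cc1ccc(C#N)cc1.C[C:9](=[O:4])[O:8][OH:1]>>C[S@:2](Cc1ccc(C#N)cc1)=[O:1].C[C:9]([OH:4])=[O:8]`.

I start with the structures. S2 carries a methyl group and a methylene group, and the methylene group leads to the ring with the cyano group. The peracid has the chain C9, O8, O1, H1, and O4 is its carbonyl oxygen. O1 is the outer peroxide oxygen. It ends on S2 as the sulfoxide oxygen. H1 ends on O4. That settles the acid side as well: C9-O4 drops to a single bond and O8-C9 rises to a double bond. The two oxygens on C9 have traded roles.

As drawn, from left to right, this step is an oxidation of a sulfide or thiophene at sulfur by a peracid. The barrier is computed for the neutral sulfide and the neutral peracid in the gas phase, so it gives no rate, and this step alone does not show how a sulfide compares with its sulfoxide.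

Now I fix the ground I stand on. The saddle point and the minima on both sides were optimised at B3LYP-D3(BJ)/def2-SVP. Every other level is a single point on those geometries. I have three questions. How high is the barrier at the geometry's own level? What do the other levels give for it? And what does each give for the reaction energy?

Energies are given in electronic energy at B3LYP-D3(BJ)/def2-SVP in the gas phase and a barrier is counted from the separated molecules, unless something else is named. I begin with the geometry's own level, and the calculation gives a 3.5 kcal/mol barrier in electronic energy above the separated molecules at B3LYP-D3(BJ)/def2-SVP in the gas phase. Next I change the basis set alone. The saddle point now carries a 4.7 kcal/mol barrier in electronic energy above the separated molecules at B3LYP-D3(BJ)/def2-TZVP//B3LYP-D3(BJ)/def2-SVP in the gas phase. Then I change both the functional and the basis set. I write down a 13.0 kcal/mol barrier in electronic energy above the separated molecules at ωB97X-D/6-311+G(d,p)//B3LYP-D3(BJ)/def2-SVP in the gas phase.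

Now the reaction energies, in the same order of levels. I start again from the geometry's own level, with a reaction energy of -32.0 kcal/mol in electronic energy between the separate, relaxed molecules of the two sides at B3LYP-D3(BJ)/def2-SVP in the gas phase. The second entry in my notes is a reaction energy of -45.5 kcal/mol in electronic energy between the separate, relaxed molecules of the two sides at B3LYP-D3(BJ)/def2-TZVP//B3LYP-D3(BJ)/def2-SVP in the gas phase. The third entry is a reaction energy of -35.0 kcal/mol in electronic energy between the separate, relaxed molecules of the two sides at ωB97X-D/6-311+G(d,p)//B3LYP-D3(BJ)/def2-SVP in the gas phase.

One question remains. How far does each barrier stand from the one I began with? I take the level with the changed basis set alone: with B3LYP-D3(BJ)/def2-SVP as the reference, B3LYP-D3(BJ)/def2-TZVP//B3LYP-D3(BJ)/def2-SVP gives a barrier, counted from the separated molecules, that is 1.2 kcal/mol higher, in electronic energy in the gas phase. I finish with the level that changes both: with B3LYP-D3(BJ)/def2-SVP as the reference, ωB97X-D/6-311+G(d,p)//B3LYP-D3(BJ)/def2-SVP gives a barrier, counted from the separated molecules, that is 9.5 kcal/mol higher, in electronic energy in the gas phase. Outside that comparison, ωB97M-V/def2-TZVP, which benchmarks usually find more accurate, gives this step a reaction energy of -44.3 kcal/mol on the same geometries.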